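`C[N:9](C)[CH:8]([NH:7]/C=C\N)[CH3:4]`

Start with the drawing. C8 is a saturated carbon carrying H8, the methyl carbon C4, the amine nitrogen N9 with its two methyl groups, and N7, which has one hydrogen and an aminoethenyl arm. The step as drawn: `C[N:9](C)[CH:8]([NH:7]/C=C\N)[CH3:4]>>C[N+:9](C)=[C-:8][NH:7]/C=C\N.[CH4:4]`. The steps classed with this one are steps that start from one molecule, taken from two public data sets and computed anew; they share one pattern of bonds with it: a carbon-hydrogen bond forms, a carbon-carbon bond breaks, a carbon-hydrogen bond breaks and a carbon-nitrogen single bond becomes a double bond. The class takes in which changing bonds share an atom and leaves out all else in a structure; in size the members go up to 10 non-hydrogen atoms. Here the reactant is one open-chain molecule, and both N7 and N9 sit on the carbon that does the reacting. The carbon-hydrogen bond that forms is C4-H8. C8-H8 breaks and C8-C4 breaks, so C8 loses both its hydrogen and its methyl carbon. C4 starts with three hydrogens of its own and H8 becomes the fourth, which makes methane, a separate molecule. The carbon-nitrogen bond that rises to a double bond is C8-N9. At the saddle point C8, H8 and C4 form a ring of three atoms, with N7 and N9 outside it. What is new in the other product is the double bond to N9: C8 now bears just the two nitrogens, with a formal negative charge on C8 and a formal positive charge on N9. In this class one molecule passes through the saddle point; its barriers here are measured from the minimum at the reactant end of the path, at B3LYP-D3(BJ)/def2-SVP, gas phase, on that level's own geometries and harmonic frequencies. To the electronic barrier is added the change in zero-point energy, the energy that a molecule's vibrations keep even at absolute zero. For this step the calculation gives 68.6 kcal/mol in electronic energy and 63.5 kcal/mol with zero-point energy: its correction is -5.1 kcal/mol. Among 89 steps of this class the correction runs from -5.6 kcal/mol to -4.2 kcal/mol in four cases of five, with -5.0 kcal/mol as its median; the step told here lies inside that range. For a further step of the class: its electronic barrier less 5.0 kcal/mol, margin 0.8 kcal/mol: enough in at least four of five counted steps. The rule's answer for this step is 63.6 kcal/mol, the calculated barrier 63.5 kcal/mol; they part by 0.1 kcal/mol: inside the margin.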